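Student: How high is the barrier for adding a bond of methane across the cumulene, and how close does a forecast made from the drawings alone come?

Let us begin with what the forecaster had in hand. It saw the two drawn molecules, the list of bonds that change, the method and the medium. It saw no energy, no length and no bond order. The reaction as drawn is `[H]/N=C(/C)[N:5]=[C:4]=C.[CH4:7]>>[H]/N=C(/C)[NH:5][C:4](=C)[CH3:7]`. To fix the names, partner A is `[CH4:7]`, which bears H7 and C7, and partner B is `[H]/N=C(/C)[N:5]=[C:4]=C`, which bears C4 and N5. C7-C4 forms, N5-H7 forms, C7-H7 breaks, and the four reacting atoms close a ring of four at the transition state.

Now the reasoning. The forecaster reasoned that a strong, unpolarised bond of methane would have to be broken within a four-centre arrangement. It reasoned that the lone pair on N5 should take up the hydrogen readily, and, mistakenly, that the neighbouring amidine carbon should feed further electron density to N5, when that carbon in fact withdraws it. The forecaster thought the central cumulene carbon would be the natural site for attack by the methyl carbon. It expected this push and pull to help. The forecaster argued that methane would have no means of steadying a partial charge, so it expected the saddle point to stand high above the separated molecules.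

On geometry, the forecaster expected the new bond to nitrogen to be partly made at the saddle point. It expected the new carbon-carbon contact to be still long, since it thought that carbon-carbon bonding to a cumulene carbon should trail the hydrogen transfer in four-centre additions. On the position of the saddle point, the forecaster reasoned that an exothermic reaction should pull it toward the reactants, while it thought the cost of breaking methane should push it toward the product. It judged that the two pulls would cancel, and it guessed a central transition state.

Now to the calculation, geometry before energy. The optimised saddle point has C7-C4 at 1.85 Å at the transition state, against C7-C4 at 1.51 Å at the product end of the path. On this carbon-carbon contact, the blind forecast of 2.15 Å for C7-C4 at the transition state came out 0.30 Å too long. The hydrogen on its way to nitrogen comes next: the same structure shows N5-H7 at 1.47 Å, and at the end of the path one finds N5-H7 at 1.01 Å at the product end of the path. The blind forecast of 1.35 Å for N5-H7 at the transition state came out 0.12 Å too short, which counts as a hit. The bond that methane gives up stands as C7-H7 at 1.27 Å, having started as C7-H7 at 1.10 Å at the reactant end of the path.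

How far has each bond come? A word on the measures: the charges are IAO charges and the bond orders are of Wiberg's kind, in the IAO basis, at B3LYP-D3(BJ)/def2-SVP. By that measure C7-C4 has covered 54% of the way to its product bond order at the transition state, and N5-H7 has covered 25% of the way to its product bond order. For these two new bonds, the guess that carbon-carbon bonding would trail does not hold: C7-C4 is ahead of N5-H7. For the breaking bond, C7-H7 has covered 60% of the way to its product bond order. Over the set, the three forming and breaking bonds have made 46% of their change in bond order on average. As to where the saddle point lies, the blind forecast that the transition state would be central holds: the saddle point is central.

What does it cost to bring the two molecules into this shape? For the energies, what follows is electronic energy at M06-2X/def2-TZVP on geometries from B3LYP-D3(BJ)/def2-SVP in the gas phase wherever nothing else is named, with each barrier counted from the separated molecules. Bending and stretching each molecule has its own price: the electronic distortion energy of partner A at B3LYP-D3(BJ)/def2-SVP in the gas phase, 25.3 kcal/mol, is smaller than that of partner B, 40.8 kcal/mol. The contact between them adds an electronic interaction energy of 8.3 kcal/mol between the two distorted partners at the transition state at B3LYP-D3(BJ)/def2-SVP in the gas phase. At the level of the geometry the calculation finds a barrier of 74.5 kcal/mol in electronic energy above the separated molecules at B3LYP-D3(BJ)/def2-SVP in the gas phase. The refined energy on the same geometry comes out as a barrier of 76.2 kcal/mol in electronic energy above the separated molecules at M06-2X/def2-TZVP//B3LYP-D3(BJ)/def2-SVP in the gas phase. For your question about the height, then: the blind forecast of 60.0 kcal/mol for the barrier in electronic energy above the separated molecules at M06-2X/def2-TZVP//B3LYP-D3(BJ)/def2-SVP in the gas phase came out 16.2 kcal/mol too low.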